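What happens to the atoms in this step, and how high is its barrier?

Begin with what sits at the reacting atoms in the reaction as drawn: `CO[CH:8](OC)[C:6](=O)[N:7]=[N+:1]=[N-:5]>>CO[CH:8](OC)[N:7]=[C:6]=O.[N:1]#[N:5]`. As drawn, from left to right, this step is a Curtius rearrangement.

The reactant `CO[CH:8](OC)[C:6](=O)[N:7]=[N+:1]=[N-:5]` is one molecule built around the carbonyl carbon C6. This carbon has three neighbours: its oxygen, the nitrogen N7 and the carbon C8. C8 is an acetal carbon, and it bears one hydrogen and two methoxy groups. All three stay on C8 throughout the step. The azide group is a chain of three nitrogens, N7, N1 and N5, with a positive formal charge drawn on N1 and a negative formal charge drawn on N5. N7 has a single bond to C6 and a double bond to N1.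

Two bonds break. C8-C6 breaks, and this takes the dimethoxymethyl carbon off the carbonyl carbon. N7-N1 breaks, and this takes the two outer nitrogens off the azide chain. One bond forms: C8-N7 is the new bond. C8 thus moves from C6 to the neighbouring atom N7, taking its hydrogen and both methoxy groups with it. Two other bonds change their order. C6-N7 rises to a double bond. N1-N5 rises to a triple bond.

One molecule goes in and two come out: the isocyanate `CO[CH:8]([N:7]=[C:6]=O)OC` and dinitrogen `N#N`. C8 now bears N7 in place of C6, C6 bears two double bonds, and both formal charges are gone.

Gas phase, electronic energies, barriers from the reactant at its lowest located minimum; the geometries come from B3LYP-D3(BJ)/def2-SVP. 32.7 kcal/mol at M06-2X/def2-TZVP, 29.9 kcal/mol at ωB97M-V/def2-TZVP: this step's barrier moves by -2.8 kcal/mol between the two. Eight of ten of the 203 steps of its class computed alike show a move between -4.3 kcal/mol and -3.4 kcal/mol, with a median of -3.8 kcal/mol: this step lies over the upper end of that span. A next step of this class computed alike: its barrier at M06-2X/def2-TZVP plus the class's median, give or take 0.5 kcal/mol, is what to expect at ωB97M-V/def2-TZVP: it held in eight of ten or more of these steps. On this step itself 32.7 kcal/mol with the median added gives 28.9 kcal/mol, 1.0 kcal/mol from the 29.9 kcal/mol at ωB97M-V/def2-TZVP: outside that allowance.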